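`Clc1cccc([N:9]=[N+:1]=[N-:5])c1.C[C:4]#[C:2]Br`

Two bonds have to be made here: N9-C4 forms and N5-C2 forms. No bond is cut outright. The starting materials are the aryl azide `Clc1cccc([N:9]=[N+:1]=[N-:5])c1` and the bromoalkyne `C[C:4]#[C:2]Br`, and what comes out is the triazole `C[c:4]1[n:9](-c2cccc(Cl)c2)[n:1][n:5][c:2]1Br`.

Reading the drawings, N9 is the azide nitrogen that carries the chlorophenyl ring, N1 is the middle nitrogen with the formal positive charge, and N5 is the terminal nitrogen with the formal negative charge. In the alkyne, C4 carries the methyl group and C2 carries the bromine. So the aryl-bearing nitrogen ends up next to the methyl carbon, and the terminal nitrogen ends up next to the bromine-bearing carbon. The ring of the product has five members: three nitrogens and two carbons. The triple bond C4-C2 of the alkyne is drawn in the product as part of that ring.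

That leaves several things open, and the drawings do not answer them. Does the ring close in one go, or is there a stop on the way? Where along the path does the top of the hill lie? How far have the two new bonds come at that top? And how high is the hill?

A few conventions come ahead of the numbers. For the energies, barriers are counted from the complex of the two partners; unless something else is named they are given in electronic energy, in the gas phase, at B3LYP-D3(BJ)/def2-SVP. For the bonds, the charges are IAO charges and the bond orders are of Wiberg's kind, in the IAO basis.

On the overall shape, the path runs in one stage. That settles the question of a stop on the way.

Now I walk along the path from the azide and alkyne end, watching the two gaps between nitrogen and carbon. The place to look at is the top of the energy profile, with both distances and both bond orders side by side: 26% into the stretch of the path in which the bonds change, the electronic energy at B3LYP-D3(BJ)/def2-SVP in the gas phase stands at 22.8 kcal/mol above the complex of the two partners; N9-C4 is 2.30 Å long (bond order 0.22), N5-C2 is 2.15 Å long (0.29).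

As for the saddle point itself, the transition state comes at 27% of the stretch of the path in which the bonds change. Taking the bond changes as the yardstick, judged by how far the bond changes have come, the transition state is early. On the two new bonds against each other, at the transition state, N5-C2 and N9-C4 are about equally far along.

Past the top, the thing to watch is how the same two contacts stand once the energy has crossed the line of the starting complex. Here 73% into the stretch of the path in which the bonds change, the electronic energy at B3LYP-D3(BJ)/def2-SVP in the gas phase stands at 11.8 kcal/mol below the complex of the two partners; N9-C4 is 1.84 Å long (bond order 0.79), N5-C2 is 1.52 Å long (1.03).

The calculation also marks a midpoint for each new bond. N5-C2 reaches half of its change at 50% of the stretch of the path in which the bonds change. N9-C4 reaches half of its change at 60% of that stretch.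

What remains is the height of the hill. The path's own top corresponds to a 22.8 kcal/mol barrier in electronic energy above the complex of the two partners at B3LYP-D3(BJ)/def2-SVP in the gas phase. Energies taken again on the same geometries yield a 26.7 kcal/mol barrier in electronic energy above the complex of the two partners at ωB97M-V/def2-TZVP//B3LYP-D3(BJ)/def2-SVP in the gas phase.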